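In `C1COC([C@H:6]2[O:4][O:1][O:2][CH2:7]2)O1` the reacting atoms belong to a five-membered ring made of three oxygen atoms in a row, O4, O1 and O2, and two carbon atoms, C6 and C7. C7 is an unsubstituted methylene group bonded to O2. C6 is bonded to O4 and carries, as its only substituent besides hydrogen, the acetal carbon of a second five-membered ring, a dioxolane. The products are `[O+:2]([O-:1])=[CH2:7]` and `C1COC([CH:6]=[O:4])O1`, so the trioxygen ring is cleaved into two fragments. C7-C6 breaks and O1-O4 breaks. O4-C6 rises to a double bond, that of the aldehyde group, and C7-O2 rises to a double bond in the fragment that keeps O1 as a formally negative terminal oxygen next to a formally positive O2. The dioxolane ring is drawn alike on both sides of the arrow.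

How high is the saddle point of this cleavage, and how does the answer depend on the kind of energy quoted and on the point from which the count starts? A convention comes first: what follows is electronic energy at ωB97M-V/def2-TZVP on geometries from B3LYP-D3(BJ)/def2-SVP in the gas phase wherever nothing else is named, with each barrier counted from the reactant at its lowest located minimum. On that basis the calculation gives a 26.6 kcal/mol barrier in electronic energy above the reactant at its lowest located minimum at ωB97M-V/def2-TZVP//B3LYP-D3(BJ)/def2-SVP in the gas phase.

The kinds of energy are taken in turn from there. As for the vibrational ground level, going from electronic energy to electronic energy with zero-point energy at B3LYP-D3(BJ)/def2-SVP in the gas phase lowers the barrier, counted from the reactant at its lowest located minimum, by 2.5 kcal/mol. The cleavage then has a 24.2 kcal/mol barrier in electronic energy with zero-point energy above the reactant at its lowest located minimum at ωB97M-V/def2-TZVP//B3LYP-D3(BJ)/def2-SVP in the gas phase. With thermal terms included, the optimised structures yield a 24.4 kcal/mol barrier in enthalpy above the reactant at its lowest located minimum at ωB97M-V/def2-TZVP//B3LYP-D3(BJ)/def2-SVP in the gas phase. The free-energy value is a 23.7 kcal/mol barrier in free energy (harmonic, 1 atm) above the reactant at its lowest located minimum at ωB97M-V/def2-TZVP//B3LYP-D3(BJ)/def2-SVP in the gas phase. What does the treatment of the soft vibrations do to it? The result is a 23.8 kcal/mol barrier in free energy (low modes after Grimme, 1 atm) above the reactant at its lowest located minimum at ωB97M-V/def2-TZVP//B3LYP-D3(BJ)/def2-SVP in the gas phase.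

The starting point of the count is a separate matter. With a single reactant molecule there is no complex of partners to consider, yet the path from the saddle point ends at a minimum of its own. Counted from that point, the computed value is a 26.5 kcal/mol barrier in electronic energy above the minimum at the reactant end of the path at ωB97M-V/def2-TZVP//B3LYP-D3(BJ)/def2-SVP in the gas phase.

The standard state remains. For a free energy of dissolved species the customary reference is a fixed molar concentration of each species in place of a fixed gas pressure. Referred to that state, the step shows a 23.7 kcal/mol barrier in free energy (harmonic, 1 M) above the reactant at its lowest located minimum at ωB97M-V/def2-TZVP//B3LYP-D3(BJ)/def2-SVP in the gas phase. ωB97M-V/def2-TZVP puts the barriers of this class too high, and here B3LYP-D3(BJ)/def2-SVP happens to be the better guide: in the gas phase it gives this step an electronic barrier of 17.0 kcal/mol above the minimum at the reactant end of the path.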